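`[CH:3]#[N+:7][CH2-:8].C[C@@H](Br)[CH:6]=[O:9]`

Exam question: what does this step build from its two molecules, and how does it stand among the steps of its class?

Next to the reacting carbon C6 of `C[C@@H](Br)[CH:6]=[O:9]` stands a carbon bearing bromine and a methyl group, and the reacting carbon C3 of `[CH:3]#[N+:7][CH2-:8]` carries one hydrogen; the product is `C[C@@H](Br)[C@@H:6]1[CH:3]=[N:7][CH2:8][O:9]1`. As drawn, from left to right, this step is a 1,3-dipolar cycloaddition of a nitrile ylide to a carbonyl group.

The ylide is a chain of three atoms, C3, N7 and C8, with the formal positive charge on N7 and the formal negative charge on the methylene end C8. The aldehyde group brings C6 and O9, joined by a double bond. On the product side, C3-C6 is a new bond and C8-O9 is a new bond, while C6-O9 drops to a single bond. No bond is gone outright. The product has a five-membered ring of C6, C3, N7, C8 and O9, with a double bond between C3 and N7 and no formal charge. C6 is a stereocentre there, bearing one hydrogen and the bromine-bearing carbon.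

Each reaction energy is taken between the separate, relaxed molecules of the two sides; both levels are run on one set of geometries, from B3LYP-D3(BJ)/def2-SVP; electronic energies in the gas phase are used throughout. This step's reaction energy is -61.8 kcal/mol at M06-2X/def2-TZVP and -63.0 kcal/mol at ωB97M-V/def2-TZVP: a shift of -1.2 kcal/mol. In this class, with 51 steps counted, the median shift is -1.4 kcal/mol and eight of ten fall between -1.8 kcal/mol and -1.0 kcal/mol; this step, one of those counted, lies inside that span. Given a further step of the class, take 1.4 kcal/mol off its reaction energy at M06-2X/def2-TZVP to estimate the one at ωB97M-V/def2-TZVP, give or take 0.4 kcal/mol (how far that span reaches from its median); the margin is on the shift between the two levels alone, not on how accurate either level is. For this step the rule yields -61.8 kcal/mol less 1.4 kcal/mol, that is -63.2 kcal/mol; the calculation at ωB97M-V/def2-TZVP has -63.0 kcal/mol; the two values lie 0.2 kcal/mol apart, inside the margin.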